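`C=CC[N+:2](=[CH2:6])[O-:1].C[C:9]#[CH:4]`

What does putting a 3-pyridyl group on C9 of the alkyne, in place of methyl, do to the barrier of its ring closure with `C=CC[N+:2](=[CH2:6])[O-:1]`?

Good question, and it helps to start from the drawn structures. In `C=CC[N+:2](=[CH2:6])[O-:1]`, C6 is double-bonded to N2, and N2 carries O1, which has the negative formal charge. The alkyne partner is `[CH:4]#[C:9]C` in one member and `[CH:4]#[C:9]c1cccnc1` in the other. Each has a C9-C4 triple bond, with a hydrogen on C4 and the varied group on C9.

Two bonds form in the step: C6-C9 and O1-C4. C6-N2 drops to a single bond, C9-C4 drops to a double bond, and the five atoms N2, C6, C9, C4 and O1 end up in a five-membered ring. The varied group therefore stands directly on an atom that receives a new bond. Two questions are open. How much does the barrier respond to this change? And what happens at C9, and at C4 on the far end of the triple bond?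

Take the barrier to begin with. For the energies, what follows is electronic energy at ωB97M-V/def2-TZVP on geometries from B3LYP-D3(BJ)/def2-SVP in the gas phase wherever nothing else is named, with each barrier counted from the separated molecules. In the calculation, going from the methyl member to the 3-pyridyl member lowers the barrier in electronic energy above the separated molecules at ωB97M-V/def2-TZVP//B3LYP-D3(BJ)/def2-SVP in the gas phase by 1.9 kcal/mol, from 15.1 kcal/mol to 13.2 kcal/mol.

Now look at the transition state of each member, one bond at a time. The group was changed on C9, and the forming bond that ends there is C6-C9. How long is it in each member? In the optimised structures, C6-C9 at the transition state of the methyl member, 2.19 Å, is shorter than that bond at the transition state of the 3-pyridyl member, 2.25 Å.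

The next bond to ask about is O1-C4, at the other end of the alkyne. How long is that one? Here the calculation has it that O1-C4 at the transition state of the 3-pyridyl member, 2.02 Å, is shorter than that bond at the transition state of the methyl member, 2.13 Å.

How far have the two new bonds come? Bond orders are Wiberg bond orders in the IAO basis, at B3LYP-D3(BJ)/def2-SVP. On that scale, the mean share of their change in bond order that the two forming bonds have made at the transition state of the methyl member, 31%, and that at the transition state of the 3-pyridyl member, 31%, are about the same. As for the place on the path, the transition state is early in both members.

How evenly do the two bonds change? Computed for each member, the synchronicity at the transition state of the methyl member, 0.92, is smaller than that at the transition state of the 3-pyridyl member, 0.99. Bond by bond, O1-C4 and C6-C9 are about equally far along at the transition state of the 3-pyridyl member.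

Where does the step end? For the products `C=CCN1CC(C)=CO1` and `C=CCN1CC(c2cccnc2)=CO1`, the reaction energy in electronic energy between the separate, relaxed molecules of the two sides at ωB97M-V/def2-TZVP//B3LYP-D3(BJ)/def2-SVP in the gas phase for the methyl member, -48.8 kcal/mol, is higher than that for the 3-pyridyl member, -50.9 kcal/mol.

Beside the first pair of barriers stands a second pair: the barrier in electronic energy above the separated molecules at B3LYP-D3(BJ)/def2-SVP in the gas phase for the 3-pyridyl member, 8.0 kcal/mol, is lower than that for the methyl member, 10.3 kcal/mol.

Does the O1-C4 distance go along with the barrier here?

In this pair the lower barrier in electronic energy above the separated molecules at ωB97M-V/def2-TZVP//B3LYP-D3(BJ)/def2-SVP in the gas phase goes with the shorter O1-C4 distance at the transition state.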